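`N#CC[C:6]#[N+:3][S-:7].O=C/[CH:5]=[CH:9]/c1ccco1`

Four bonds have to change in this reaction, C6-C9, S7-C5, C6-N3 and C9-C5: `N#CC[C:6]#[N+:3][S-:7].O=C/[CH:5]=[CH:9]/c1ccco1>>N#CC[C:6]1=[N:3][S:7][C@@H:5](C=O)[C@@H:9]1c1ccco1`. Read the left partner as a chain of three atoms, C6, N3 and S7. C6 is triply bonded to N3, N3 bears a formal plus charge, and S7 at the end of the chain bears a formal minus charge. C6 also carries a methylene group, and that methylene carries a cyano group. The right partner is an alkene, with C5 joined to C9 by a double bond drawn trans. C5 holds an aldehyde group, and C9 holds a furan ring through the ring carbon next to the oxygen.

What has to happen? The two ends of the chain have to reach the two alkene carbons, C6 going to C9 and S7 going to C5. C6-C9 forms and S7-C5 forms, and nothing breaks outright. C6-N3 drops to a double bond, and C9-C5 drops to a single bond. Count the atoms of the new ring in the product: C6, N3, S7, C5 and C9, five in all. N3 stays bonded to S7 as well as to C6, and sulfur now stands between N3 and C5. The product as drawn carries no formal charges. C5 and C9 each keep one hydrogen and are drawn as stereocentres. Note the pairing: sulfur ends up on the carbon with the aldehyde group, and C6 on the carbon with the furan ring. So how high is the barrier to this one step?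

Each number in a solvent rests on single points at the gas-phase geometries, in electronic energy at B3LYP-D3(BJ)/def2-SVP, and is set against the gas phase; the barrier is counted from the complex of the two partners; up to 0.5 kcal/mol counts as about the same. The calculation gives this step a barrier of 10.7 kcal/mol in the gas phase. In the conductor-like model acetonitrile lowers the barrier by 1.0 kcal/mol and toluene lowers it by 0.6 kcal/mol. The aldehyde group on C5 and the furan ring on C9 are drawn unchanged on both sides of the reaction. In SMD acetonitrile lowers the barrier by 1.1 kcal/mol and toluene lowers it by 0.3 kcal/mol: the second counts as about the same as in the gas phase. The cyano group on the side chain of C6 is also drawn unchanged on both sides. Which of the two continuum models is used, the conductor-like one or SMD, moves the barrier by no more than 0.5 kcal/mol for either solvent. At the transition state of this step the carbonyl of the aldehyde group on C5 is s-cis to the reacting C9-C5 double bond. By charge is meant the IAO charge. The labelled atoms are C6, N3 and S7 of the three-atom chain and C5 and C9 of the alkene, and the bonds that change at them are C6-C9 and S7-C5, which form, and C6-N3 and C9-C5, which each lose one bond order as drawn. At the transition state the labelled atoms bear about as much charge, signs aside, as at the reactant end of the path. In every 100 steps computed alike whose labelled atoms bear about as much charge, signs aside, at the transition state, acetonitrile in the conductor-like model lowers the barrier in 48, raises it in 17 and leaves it about the same in 35: this step belongs to the 48 with the lower barrier; in SMD acetonitrile lowers this step's barrier.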